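What sits on the reacting atoms? The reaction as drawn is `C[B:3](C)[CH2:5]/[CH:9]=[CH:6]/c1cccc(C#N)c1>>C[B:3](C)[C@H:6](c1cccc(C#N)c1)[CH:9]=[CH2:5]`. On the left, B3 carries two methyl groups and the methylene carbon C5. C5 is joined to C9, and C9 is double-bonded to C6, which bears a benzene ring with a cyano group in the meta position. On the right, B3 sits on C6, which keeps its ring, and C5 is the terminal carbon of a vinyl group. As drawn, from left to right, this step is a 1,3-borotropic shift of an allylboron compound. The B3-C6 bond forms and the B3-C5 bond breaks, while C5-C9 rises to a double bond and C9-C6 drops to a single bond.

What could one say of the climb from these structures alone? The forecaster pictured a transition state with boron partly bonded to both C5 and C6. The forecaster reasoned that the empty orbital on boron should make the shift easy. It reasoned that the cyano-bearing ring should ease the climb by stabilizing partial carbanionic character at C6. It expected the partial loss of styrene conjugation at the transition state to add to the barrier. The forecaster expected the product to lie above the reactant. It reasoned that trading a conjugated styrene double bond for an isolated vinyl group should cost energy. It thought that the move of boron from a primary carbon to a secondary benzylic one should cost energy as well. It judged that any help from the ring at the new carbon-boron bond would be too slight to make up for this.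

What does a figure for the barrier refer to? The level is ωB97M-V/def2-TZVP//B3LYP-D3(BJ)/def2-SVP in the gas phase and the energies are given in electronic energy, unless something else is named; a barrier is counted from the reactant at its lowest located minimum. How high is the saddle point, then? The step faces a 13.5 kcal/mol barrier in electronic energy above the reactant at its lowest located minimum at ωB97M-V/def2-TZVP//B3LYP-D3(BJ)/def2-SVP in the gas phase. The blind forecast of 16.0 kcal/mol for the barrier in electronic energy above the reactant at its lowest located minimum at ωB97M-V/def2-TZVP//B3LYP-D3(BJ)/def2-SVP in the gas phase came out 2.5 kcal/mol too high.

What does zero-point motion do to that figure? The step comes to a 14.7 kcal/mol barrier in electronic energy with zero-point energy above the reactant at its lowest located minimum at ωB97M-V/def2-TZVP//B3LYP-D3(BJ)/def2-SVP in the gas phase. The enthalpy of activation is the difference in heat content between the saddle point and the reactant, with zero-point and thermal energy included. Asked for that quantity, the step shows a 13.7 kcal/mol barrier in enthalpy above the reactant at its lowest located minimum at ωB97M-V/def2-TZVP//B3LYP-D3(BJ)/def2-SVP in the gas phase. A sceptic must ask about free energy too. Going from electronic energy to free energy (harmonic, 1 atm) at B3LYP-D3(BJ)/def2-SVP in the gas phase raises the barrier, counted from the reactant at its lowest located minimum, by 4.2 kcal/mol. The step then carries a 17.7 kcal/mol barrier in free energy (harmonic, 1 atm) above the reactant at its lowest located minimum at ωB97M-V/def2-TZVP//B3LYP-D3(BJ)/def2-SVP in the gas phase. The low modes need their own question, and the step there has a 16.4 kcal/mol barrier in free energy (low modes after Grimme, 1 atm) above the reactant at its lowest located minimum at ωB97M-V/def2-TZVP//B3LYP-D3(BJ)/def2-SVP in the gas phase. The standard state remains to be asked about, and the step has a 17.7 kcal/mol barrier in free energy (harmonic, 1 M) above the reactant at its lowest located minimum at ωB97M-V/def2-TZVP//B3LYP-D3(BJ)/def2-SVP in the gas phase and a 16.4 kcal/mol barrier in free energy (low modes after Grimme, 1 M) above the reactant at its lowest located minimum at ωB97M-V/def2-TZVP//B3LYP-D3(BJ)/def2-SVP in the gas phase.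

Where does the step lead? The path ends with a reaction energy in electronic energy between the minima at the two ends of the path at ωB97M-V/def2-TZVP//B3LYP-D3(BJ)/def2-SVP in the gas phase that comes to 3.7 kcal/mol. The geometry level offers a reaction energy in electronic energy between the minima at the two ends of the path at B3LYP-D3(BJ)/def2-SVP in the gas phase that comes to 5.5 kcal/mol. The calculation also reports a reaction energy in electronic energy between the separate, relaxed molecules of the two sides at ωB97M-V/def2-TZVP//B3LYP-D3(BJ)/def2-SVP in the gas phase that comes to 4.3 kcal/mol. The blind forecast of 4.0 kcal/mol for the reaction energy in electronic energy between the separate, relaxed molecules of the two sides at ωB97M-V/def2-TZVP//B3LYP-D3(BJ)/def2-SVP in the gas phase came out 0.3 kcal/mol too low, which counts as a hit.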